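`[H]/[N:2]=[CH:10]/C[C:11](O)([OH:9])[CH3:6]`

C11-C6, the bond between a methyl carbon and a carbon that holds two hydroxyl groups, is what the opening step breaks. The starting molecule is `[H]/N=C/CC(C)(O)O`, or with labels `[H]/[N:2]=[CH:10]/C[C:11]([OH:9])([OH:8])[CH3:6]`. I read it from the nitrogen on. N2 bears one hydrogen and is double-bonded to C10, an imine carbon that bears H10. A methylene group comes next. Then comes C11, a carbon with four single bonds: to the methylene group, to the methyl carbon C6, and to the two hydroxyl oxygens O9 and O8. H9 is the hydrogen on O9. So the molecule is an imine at one side and the hydrate of a methyl ketone at the other, with one carbon between them.

In step 1 C6-C10 and N2-H9 form and C11-C6 and O9-H9 break. Put in groups: the methyl group is on C11 in the reactant and on C10 in the product, and H9 is on O9 in the reactant and on N2 in the product. The six atoms C6, C10, N2, H9, O9 and C11 make up the ring of reacting atoms at the saddle point. The product is `CC(N)CC(=O)O`, with labels `C([C:11](=[O:9])[OH:8])[CH:10]([NH2:2])[CH3:6]`. Its drawing is easy to read against the reactant's. C10 now has four single bonds, to H10, to the methyl carbon C6, to the amino nitrogen N2 and to the methylene group. C10-N2 drops to a single bond, and the nitrogen has two hydrogens. C11-O9 rises to a double bond. C11, O9 and the hydroxyl oxygen O8 are now a carboxylic acid group. The diol and the imine are gone; what stands there is an amino acid with the amine on the carbon next but one to the acid carbon.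

How far has each changing bond come at the saddle point of this step? A word on the measures: bond orders are Wiberg bond orders in the IAO basis and charges are IAO charges, at B3LYP-D3(BJ)/def2-SVP on the data set's geometries. For the hydrogen, the calculation finds O9-H9 with a bond order of 0.11 at the saddle point of step 1 and N2-H9 with a bond order of 0.78. For the methyl carbon it has C11-C6 with a bond order of 0.48 and C6-C10 with a bond order of 0.23. The two bonds whose order changes in the drawings come out as C10-N2 with a bond order of 1.55 and C11-O9 with a bond order of 1.43. The geometry there shows lengths of 2.02 Å for C11-C6 and 1.81 Å for O9-H9 and 2.42 Å for C6-C10 and 1.04 Å for N2-H9.

An atom keeps its label through the whole chain. Among like atoms of a molecule, which one carries a label on is our convention, no finding.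

Now the second step, which takes the amino acid as its reactant. What does the drawing offer? C10 bears H10; C11 bears the hydroxyl oxygen O8; one methylene carbon links C10 and C11. In step 2 C10-C11 and O8-H10 form and C10-H10 and C11-O8 break. The four atoms C10, H10, O8 and C11 make up the ring of reacting atoms at this saddle point. The products are `CC1(N)CC1=O` and `O`, with labels `C1[C:11](=[O:9])[C:10]1([NH2:2])[CH3:6]` and `[OH2:8]`. The organic product holds a three-membered ring with a ketone carbonyl in it. Its members are C10, the methylene carbon and C11; O9 is the carbonyl oxygen on C11, and C10 bears the amino nitrogen N2 and the methyl carbon C6 and has no hydrogen. The small molecule is water: O8, its own hydroxyl hydrogen, and H10.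

Which of the four bonds has come how far at the saddle point? The two that break are found as C10-H10 with a bond order of 0.27 at the saddle point of step 2 and C11-O8 with a bond order of 0.37. The two that form stand as C10-C11 with a bond order of 0.32 and O8-H10 with a bond order of 0.54. The geometry has lengths of 1.99 Å for C10-C11 and 1.11 Å for O8-H10 and 1.63 Å for C10-H10 and 1.94 Å for C11-O8. Is there some other arrangement of atoms by which this acid gives up water?

That leaves the heights. How high does each saddle point stand, and where does each side lie?

A barrier counts from the side before its step, each molecule optimised on its own; all energies are electronic energies, without zero-point or thermal corrections, at B3LYP-D3/TZVP in the gas phase. The energies are the RGD1 data set's own, at B3LYP-D3/TZVP; the set tied each saddle point to its reaction by a trained classifier and reports no path followed from any of them at a DFT level; bond orders and charges are ours, at B3LYP-D3(BJ)/def2-SVP on its geometries. The data set lists step 1 in the opposite direction: there the side told here as the reactant is listed as the product, and the barrier told here is counted from the data set's own energies of the saddle point and of that side. Each step is an entry of its own in the data set; we have joined them: one entry's product is the next entry's reactant, and its energies in the two entries agree within 0.05 kcal/mol. Whether a molecule would take this road, the numbers do not say. Step by step, in kcal/mol from the starting molecule, a minus sign for below: barrier 55.5, saddle point 55.5, product -21.8; barrier 97.3, saddle point 75.5, products 36.1.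

How one such height is made can be read on the second step: the product of step 1 lies 21.8 kcal/mol below the starting molecule; step 2's barrier is 97.3 kcal/mol; so its saddle point lies 75.5 kcal/mol above the starting molecule. On the top of this road, the highest point of this chain is the saddle point of step 2, 75.5 kcal/mol above the starting molecule. The largest rise from a point of this chain to a later saddle point is 97.3 kcal/mol, from the product of step 1 to the saddle point of step 2. As to the last side, this chain ends 36.1 kcal/mol above the starting molecule. Standing at the amino acid and looking both ways: from the product of step 1 the way back is lower than the way on: 77.3 kcal/mol back over step 1's saddle point, 97.3 kcal/mol on over step 2's. And on the steps set against each other: step 2 has the largest barrier, 97.3 kcal/mol, which is also the largest rise to any later saddle point: judged by electronic energy, it is the slowest step of this chain.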